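Student: What actually happens, bond by bond, in `C[N-:4][N+:9]#[C:7]c1ccccc1F.C1C[C:3](=[O:5])C1>>C[N:4]1[N:9]=[C:7](c2ccccc2F)[O:5][C:3]12CCC2`, and how high is the climb?

Tutor: Look at the ring of five atoms in which the bonds change: N4, N9, C7, O5 and C3, closing back on N4. The step drawn here, read from left to right, is a 1,3-dipolar cycloaddition of a nitrile imine to a carbonyl group. Partner A is `C[N-:4][N+:9]#[C:7]c1ccccc1F`, which bears N4, C7 and N9, and partner B is `[O:5]=[C:3]1CCC1`, which bears C3 and O5. Now read the drawing with me. In partner A, the chain of N4, N9 and C7 carries a formal negative charge on N4 and a formal positive charge on N9. A methyl group sits on N4, and C7 bears a phenyl ring with fluorine on the carbon next to the point of attachment. In partner B, C3 and O5 are the two atoms of the carbonyl group, and C3 belongs to a four-membered ring, which it keeps in the product.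

Two new bonds must form: C7-O5 and N4-C3. O5-C3 drops to a single bond, and C7-N9 is drawn as a triple bond on the left and as a double bond on the right. The formal charges are gone from the product.

So take the questions one at a time. How long are the new bonds at the saddle point? The optimised structure has lengths of 2.10 Å for C7-O5 and 2.14 Å for N4-C3 at the transition state. The finished ring has a C7-O5 distance of 1.38 Å at the product end of the path and an N4-C3 distance of 1.46 Å.

How far has each bond come? A word on terms: by bond order is meant the Wiberg bond order in the IAO basis, by charge the IAO charge, at B3LYP-D3(BJ)/def2-SVP. With that settled, C7-O5 has covered 24% of the way to its product bond order at the transition state, and N4-C3 has covered 33% of the way to its product bond order. The bonds already in place show a bond order of 2.09 for C7-N9, a bond order of 1.57 for O5-C3 and a bond order of 1.34 for N4-N9. Where does this point lie between the two ends? The transition state is early, and the two forming bonds have made 28% of their change in bond order on average at the transition state. Is there an intermediate on the way? The path runs in one stage.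

Now we turn to energies, with one convention from here on: the setting, unless another is named: electronic energy, ωB97X-D/def2-TZVP//B3LYP-D3(BJ)/def2-SVP, the gas phase, with a barrier measured from the separated molecules. Which partner gives electrons to which? Compare the two orbital pairings: the gap from the HOMO of partner A to the LUMO of partner B at B3LYP-D3(BJ)/def2-SVP, 4.7 eV, is smaller than the gap from the HOMO of partner B to the LUMO of partner A at B3LYP-D3(BJ)/def2-SVP, 5.5 eV. Then look at the atoms that meet. On the nitrogen end we have N4 with a charge of -0.33 e at the reactant end of the path and N4 with a charge of -0.23 e at the transition state. On the oxygen we have O5 with a charge of -0.40 e at the reactant end of the path and O5 with a charge of -0.46 e at the transition state.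

What does it cost to bend each partner into shape? Here, the electronic distortion energy of partner A at B3LYP-D3(BJ)/def2-SVP in the gas phase, 16.0 kcal/mol, is larger than that of partner B, 8.1 kcal/mol. Against that cost, the saddle point holds an electronic interaction energy of -23.5 kcal/mol between the two distorted partners at the transition state at B3LYP-D3(BJ)/def2-SVP in the gas phase.

How high is the barrier, then? In the calculation, on the geometries optimised at B3LYP-D3(BJ)/def2-SVP, the saddle point's and those of the minima on both sides, the barrier in electronic energy above the separated molecules in the gas phase comes to 4.5 kcal/mol at B3LYP-D3(BJ)/def2-TZVP, 3.0 kcal/mol at ωB97M-V/def2-TZVP, 4.6 kcal/mol at ωB97X-D/6-311+G(d,p) and 6.6 kcal/mol at ωB97X-D/def2-TZVP. And where does the step end? The calculation puts its end at a reaction energy that comes to -52.3 kcal/mol between the separate, relaxed molecules of the two sides, in electronic energy at ωB97X-D/def2-TZVP//B3LYP-D3(BJ)/def2-SVP in the gas phase.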